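`CC(=O)/[CH:6]=[N+:9](/C)[O-:3].COC(=O)CC[C:7]#[CH:4]`

I start with what stays fixed. Both reactions use the same partner, `CC(=O)/[CH:6]=[N+:9](/C)[O-:3]`. C6 carries the acetyl group and is double-bonded to N9. N9 is bonded to O3, with a formal plus on N9 and a formal minus on O3.

The other partner has a triple bond, C4-C7, in both reactions. C4 carries a hydrogen and C7 carries a methylene. One reaction takes `COC(=O)CC[C:7]#[CH:4]`, the other `FC[C:7]#[CH:4]`. That methylene bears the varied group: (methoxycarbonyl)methyl in one member, fluoro in the other. The change sits on no reacting atom. It stands on the methylene next to C7, one atom removed from the reacting carbon.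

Now I draw both reactions. The (methoxycarbonyl)methyl member is `CC(=O)/[CH:6]=[N+:9](/C)[O-:3].COC(=O)CC[C:7]#[CH:4]>>COC(=O)CC[C:7]1=[CH:4][C@H:6](C(C)=O)[N:9](C)[O:3]1`. The fluoro member is `CC(=O)/[CH:6]=[N+:9](/C)[O-:3].FC[C:7]#[CH:4]>>CC(=O)[C@@H:6]1[N:9](C)[O:3][C:7](CF)=[CH:4]1`. C6-C4 forms, O3-C7 forms, C4-C7 drops to a double bond, and C6-N9 drops to a single bond. The formal charges are gone from the product, and a ring of five atoms has closed.

I have three open questions. What does the change do to the barrier? What happens at the reacting atoms? Where does each step end?

I need energies now. Unless the sentence names something else, read every energy as electronic energy at ωB97M-V/def2-TZVP on geometries from B3LYP-D3(BJ)/def2-SVP in the gas phase and every barrier as measured from the separated molecules. The calculation settles the barrier question: going from the (methoxycarbonyl)methyl member to the fluoro member lowers the barrier in electronic energy above the separated molecules at ωB97M-V/def2-TZVP//B3LYP-D3(BJ)/def2-SVP in the gas phase by 1.4 kcal/mol, from 10.6 kcal/mol to 9.2 kcal/mol.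

Now I look at each transition state. The charges are IAO charges and the bond orders are of Wiberg's kind, in the IAO basis, at B3LYP-D3(BJ)/def2-SVP. I take O3-C7 next, the new bond at the carbon beside the changed methylene. How far has it come in each member? Then C6-C4, at the other end of the old triple bond: how far has that come? What charges sit on C6, O3, C4 and C7? How evenly do the two new bonds change? The two members are about the same in the mean share of their change in bond order that the two forming bonds have made, the charge on C6, the charge on O3, the charge on C4, the charge on C7 and the synchronicity, all at the transition state.

Where on the path does each saddle point sit? In the calculation, the transition state is early in both members.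

I move on to the end of the step. Each member finishes in its ring, `COC(=O)CC[C:7]1=[CH:4][C@H:6](C(C)=O)[N:9](C)[O:3]1` and `CC(=O)[C@@H:6]1[N:9](C)[O:3][C:7](CF)=[CH:4]1`. For these computed end points, the reaction energy in electronic energy between the separate, relaxed molecules of the two sides at ωB97M-V/def2-TZVP//B3LYP-D3(BJ)/def2-SVP in the gas phase for the (methoxycarbonyl)methyl member, -52.5 kcal/mol, and that for the fluoro member, -51.9 kcal/mol, are about the same.

I take one more look at the two barriers, this time with the method that built the geometries. The computed result is this pair: the barrier in electronic energy above the separated molecules at B3LYP-D3(BJ)/def2-SVP in the gas phase for the (methoxycarbonyl)methyl member, 5.6 kcal/mol, and that for the fluoro member, 5.6 kcal/mol, are about the same.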